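`FC(F)(F)[C:6]1=[CH:9][C@@H:3](C2CC2)[O:8]1`

As drawn, a trifluoromethyl group sits on C6 and a cyclopropyl group on C3, while C3 and C9 each bear one hydrogen: `FC(F)(F)[C:6]1=[CH:9][C@@H:3](C2CC2)[O:8]1>>FC(F)(F)[C:6](/[CH:9]=[CH:3]/C1CC1)=[O:8]`.

The step drawn here, read from left to right, is a four-electron ring opening of a 2H-oxete.

The reactant `FC(F)(F)[C:6]1=[CH:9][C@@H:3](C2CC2)[O:8]1` is a four-membered ring of three carbons and one oxygen. Its carbon-carbon double bond lies between C6 and C9, and its one ring stereocentre is drawn at C3. The product `[O:8]=[C:6](/[CH:9]=[CH:3]/C1CC1)C(F)(F)F` is an open-chain trifluoromethyl ketone, in which C6 is the carbonyl carbon and C3, bearing the cyclopropyl group, is the outer carbon of a carbon-carbon double bond. O8-C3 breaks, and the ring opens at that bond. No pair of atoms that stands unbonded in the reactant is bonded in the product. O8, joined to two carbons in the reactant, is joined to C6 alone in the product. O8-C6 rises to a double bond. C6-C9 drops to a single bond. C9-C3 rises to a double bond, drawn with the E geometry, which places C6 and the cyclopropyl group on opposite sides of it. The stereocentre at C3 is gone from the product.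

The level is B3LYP-D3(BJ)/def2-SVP in the gas phase, for geometries and harmonic frequencies too; throughout this class one molecule becomes another; for both reaction energies the reactant side's energy is taken off the product side's: a difference between the reactant and the product, each at its lowest located minimum. The correction of this step is -0.5 kcal/mol: its reaction energy is -30.8 kcal/mol in electronic energy and -31.3 kcal/mol with zero-point energy. Every vibration keeps some energy even at absolute zero, its zero-point energy; the number of molecules stays the same, so no free motion is traded for vibration: the correction comes from vibrations that have grown stiffer or softer. Across all classes, over 14,077 computed steps in which one molecule becomes another (none larger than 26 non-hydrogen atoms), the corrections have their median at 0.0 kcal/mol; -0.9 kcal/mol to +1.8 kcal/mol holds four in five; so a step of no known class is estimated by its electronic reaction energy unchanged, with 1.8 kcal/mol as the margin. Set apart as this class, 319 counted steps show a median correction of -0.5 kcal/mol, with -0.9 kcal/mol to -0.2 kcal/mol for four in five; this step's own correction lies inside that range. With the class known, take 0.5 kcal/mol off a further step's electronic reaction energy to get the one with zero-point energy, with a margin of 0.4 kcal/mol, as far as that range reaches from the median; such a margin covers the correction alone and says nothing of how accurate either reaction energy is. Here the rule by the count of molecules leaves -30.8 kcal/mol as it stands, and the calculation gives -31.3 kcal/mol: a gap of 0.5 kcal/mol, inside that rule's margin of 1.8 kcal/mol. With the class's median, -30.8 kcal/mol less 0.5 kcal/mol, the estimate for this step, -31.3 kcal/mol, meets the computed value to the tenth; on this step the class's rule is the closer of the two.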